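Notes to self on this step. What the forecaster could see: the structures, the bonds that change, the level and the medium. What it could not see: any number from the calculation.

The drawing is `C[N+:3](=[CH2:9])[CH2-:5].c1ccc(C[C:4]#[CH:6])nc1>>C[N:3]1[CH2:9][CH:6]=[C:4](Cc2ccccn2)[CH2:5]1`. The step drawn here, read from left to right, is a 1,3-dipolar cycloaddition of an azomethine ylide to an alkyne. Partner A is `[CH2:9]=[N+:3]([CH2-:5])C`, which bears N3, C5 and C9, and partner B is `[CH:6]#[C:4]Cc1ccccn1`, which bears C4 and C6.

Reading the drawing: N3 carries a methyl group and stands between the two methylene ends, C5 and C9. C6 is the terminal alkyne carbon and bears a hydrogen, while C4 is the internal one and bears the pyridylmethyl group. Two bonds form, C9-C6 and C5-C4, and they close a ring of five atoms: N3, C5, C4, C6 and C9. In the drawn product, C4 and C6 share a double bond, and N3 is singly bonded to C5 and C9.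

The forecaster reasoned that partner A carries no stabilizing group and should be a very reactive dipole. It expected only a mild effect from the pyridylmethyl group one carbon away from the reacting atoms. The forecaster expected a low intrinsic barrier that the loss of entropy on bringing two molecules together would raise in free energy. The two ends of partner A should be electronically equivalent, so any difference between the forming bonds would have to come from partner B. The forecaster thought C6 would be more accessible and carry the larger orbital coefficient, so C9-C6 should be the shorter forming bond and C5-C4 the longer one. It reasoned that a reactive dipole and a strongly exothermic step should leave both bonds only modestly formed at the saddle point; that would make the transition state early.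

First, the height of the step. Unless something else is named, an energy here is a free energy (harmonic, 1 M) at ωB97M-V/def2-TZVP on geometries from B3LYP-D3(BJ)/def2-SVP in the gas phase and a barrier is counted from the separated molecules. The calculation gives a barrier that comes to 11.2 kcal/mol in free energy (harmonic, 1 M) above the separated molecules at ωB97M-V/def2-TZVP//B3LYP-D3(BJ)/def2-SVP in the gas phase. The blind forecast of 15.0 kcal/mol for the barrier in free energy (harmonic, 1 M) above the separated molecules at ωB97M-V/def2-TZVP//B3LYP-D3(BJ)/def2-SVP in the gas phase turned out 3.8 kcal/mol too high. Across the whole step there is a reaction energy of -70.2 kcal/mol in free energy (harmonic, 1 M) between the separate, relaxed molecules of the two sides at ωB97M-V/def2-TZVP//B3LYP-D3(BJ)/def2-SVP in the gas phase.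

What goes into that climb? On distortion, the electronic distortion energy of partner B at B3LYP-D3(BJ)/def2-SVP in the gas phase, 6.5 kcal/mol, is larger than that of partner A, 4.1 kcal/mol. Contact between the partners brings an electronic interaction energy of -14.1 kcal/mol between the two distorted partners at the transition state at B3LYP-D3(BJ)/def2-SVP in the gas phase. On the frontier orbitals, the gap from the HOMO of partner A to the LUMO of partner B at B3LYP-D3(BJ)/def2-SVP, 3.3 eV, is smaller than the gap from the HOMO of partner B to the LUMO of partner A at B3LYP-D3(BJ)/def2-SVP, 7.0 eV.

Now the geometry of the saddle point, which has a single imaginary frequency of 290i cm-1. The optimised structure has C9-C6 measuring 2.53 Å at the transition state. The forecast of 2.22 Å for C9-C6 turned out 0.31 Å too short. The other new bond comes in with C5-C4 measuring 2.50 Å. The forecast of 2.32 Å for C5-C4 turned out 0.18 Å too short. For scale, the path ends with C9-C6 measuring 1.50 Å at the product end of the path and C5-C4 measuring 1.51 Å.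

Next, the shape of the path. By bond order is meant the Wiberg bond order in the IAO basis, by charge the IAO charge, at B3LYP-D3(BJ)/def2-SVP. Along the path the bonds change in one stage, with a synchronicity of 0.99 at the transition state. The new bonds stand at C9-C6 with a bond order of 0.20 at the transition state and C5-C4 with a bond order of 0.20. The bonds of the old skeleton show C9-N3 with a bond order of 1.35, N3-C5 with a bond order of 1.35 and C6-C4 with a bond order of 2.65. In terms of progress, the two forming bonds have made 18% of their change in bond order on average. The blind forecast that the transition state would be early holds: the transition state is early.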